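In `O=[N+]([O-])c1ccc(C[C:7]#[CH:2])cc1.C[S:8][OH:4]>>C[S@@:8](/[CH:2]=[CH:7]/Cc1ccc([N+](=O)[O-])cc1)=[O:4]` the bonds to be made are C7-H4 and C2-S8, and the bond to be broken is O4-H4. The step drawn here, read from left to right, is a syn addition of a sulfenic acid to an alkyne over five centres, giving the vinyl sulfoxide. The alkyne is a benzene ring with two groups para to each other: a nitro group, drawn with a positive nitrogen and a negative oxygen, and a methylene group that carries the triple bond. C7 is the inner alkyne carbon, bonded to that methylene. C2 is the end carbon and carries one hydrogen. The other molecule is a small sulfenic acid. Its sulfur, S8, bears a methyl group and O4, and O4 bears H4, the hydrogen that changes partners in this step. In the product, C7-C2 is a double bond where the alkyne had a triple bond. C2 now bears S8 beside its own hydrogen, and C7 bears the former H4 beside the methylene. The sulfur and the methylene are drawn trans across the new double bond. S8 now bears C2 as its third substituent, and the sulfur-oxygen bond is drawn double where the acid had it single. O4 is left with no hydrogen. The sulfur of the product is drawn as a stereocentre, with one configuration given. Both barriers are electronic energies in the gas phase, counted from the separated molecules, on geometries from B3LYP-D3(BJ)/def2-SVP. This step's barrier reads 15.1 kcal/mol at B3LYP/def2-SVP and 9.1 kcal/mol at B3LYP-D3(BJ)/def2-SVP, a move by -6.0 kcal/mol. In its class the 338 steps computed alike have a median move of -6.4 kcal/mol; the middle eight tenths reach from -9.1 kcal/mol to -5.1 kcal/mol: this step lies inside that span. The barrier at B3LYP-D3(BJ)/def2-SVP of a next step computed alike is estimated by its barrier at B3LYP/def2-SVP with the class's median added, give or take 2.7 kcal/mol: among the steps counted the allowance covered eight of ten or more. Taken as it is, this step's barrier at B3LYP/def2-SVP misses the one at B3LYP-D3(BJ)/def2-SVP by 6.0 kcal/mol; after the median is added the sum, 8.7 kcal/mol, stands 0.4 kcal/mol away, within the allowance. This step is itself among the 338 steps counted.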